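In `CC(=O)c1ccc([C:2]#[N+:3][CH-:9]/[CH:5]=[N:4]/C)cc1>>CC(=O)c1ccc(-[c:2]2[n:4](C)[cH:5][cH:9][n:3]2)cc1`, C2 carries a benzene ring with an acetyl group para to it, and N4 carries a methyl group. The step drawn here, read from left to right, is a ring closure of a C-imidoyl nitrile ylide to an imidazole. The reactant is an open chain of five atoms, C2, N3, C9, C5 and N4, with the aryl group at one end and the methyl group at the other. C2 is joined to N3 by a triple bond, and N3 bears the formal positive charge. The neighbouring C9 carries one hydrogen and the formal negative charge, which places the two charges on adjacent atoms. C9 is bonded to C5, which also carries one hydrogen, and C5 is joined to N4 by a double bond. The two ends of the chain, C2 and N4, are the atoms that must meet. The one bond that forms is C2-N4. C5-N4 drops to a single bond, C9-C5 rises to a double bond, and C2-N3, a triple bond in the reactant, is drawn as a double bond in the product. The new ring is a neutral imidazole of five atoms, closed by C2-N4, with the aryl group on the carbon between its two nitrogen atoms and the methyl group on the nitrogen that has taken up the new bond. Gas phase, electronic energies, barriers from the reactant at its lowest located minimum; the geometries come from B3LYP-D3(BJ)/def2-SVP. At B3LYP-D3(BJ)/def2-SVP this step's barrier is 1.4 kcal/mol, at ωB97M-V/def2-TZVP 1.0 kcal/mol: a move by -0.4 kcal/mol. In its class 77 steps are computed alike, median move -0.5 kcal/mol; between -1.1 kcal/mol and +1.0 kcal/mol fall eight of ten moves: this step lies inside that span. At -0.5 kcal/mol the class's median move adds little, so the allowance matters most; the ωB97M-V/def2-TZVP barrier of a next step computed alike is estimated from its B3LYP-D3(BJ)/def2-SVP barrier by adding the class's median, and 1.5 kcal/mol is the allowance: among the steps counted the allowance covered eight of ten or more. By themselves this step's two barriers differ by 0.4 kcal/mol; the sum with the median, 0.9 kcal/mol, is 0.1 kcal/mol off, within the allowance. The 77 steps counted include this step.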